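The azide `CS(=O)(=O)[N:3]=[N+:2]=[N-:4]` carries a methylsulfonyl group on N3, so the sulfur stands directly on a reacting nitrogen, while N4 is the terminal atom and bears no substituent. The alkene `CC(=O)O[CH:6]=[CH2:5]` has an acetoxy group on C6, joined through its oxygen, and its other end, C5, is a plain methylene end. The step as drawn is `CS(=O)(=O)[N:3]=[N+:2]=[N-:4].CC(=O)O[CH:6]=[CH2:5]>>CC(=O)O[C@@H:6]1[N:3](S(C)(=O)=O)[N:2]=[N:4][CH2:5]1`. As drawn, from left to right, this step is a 1,3-dipolar cycloaddition of an azide to an alkene.

Two bonds form, N3-C6 and N4-C5. C6-C5 drops to a single bond, and N3-N2 drops to a single bond. In the drawn product, the sulfonyl group stays on N3 and the acetoxy group stays on C6, now neighbours in a ring of five atoms. At the saddle point, the reacting atoms form a ring of five atoms.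

The saddle point and the minima on both sides were optimised at B3LYP-D3(BJ)/def2-SVP, and every other level discussed here is a single point on those geometries. What height does each level assign to this saddle point? And how far apart do those numbers lie? Unless something else is named, barriers are counted from the separated molecules and given in electronic energy, in the gas phase, at B3LYP-D3(BJ)/def2-SVP.

The geometry's own level gives a barrier that comes to 11.2 kcal/mol in electronic energy above the separated molecules at B3LYP-D3(BJ)/def2-SVP in the gas phase. A second functional on the same basis set gives a barrier that comes to 11.8 kcal/mol in electronic energy above the separated molecules at PBE0-D3(BJ)/def2-SVP//B3LYP-D3(BJ)/def2-SVP in the gas phase. That functional with a different basis set gives a barrier that comes to 17.1 kcal/mol in electronic energy above the separated molecules at PBE0-D3(BJ)/def2-TZVP//B3LYP-D3(BJ)/def2-SVP in the gas phase. Going back to the first basis set with another functional, the calculation yields a barrier that comes to 16.6 kcal/mol in electronic energy above the separated molecules at ωB97X-D/def2-SVP//B3LYP-D3(BJ)/def2-SVP in the gas phase. The last level of the series brings a further functional and a further basis set, with a barrier that comes to 16.3 kcal/mol in electronic energy above the separated molecules at M06-2X/6-311+G(d,p)//B3LYP-D3(BJ)/def2-SVP in the gas phase.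

What of the energy between the two ends of the step? Taking the levels in the same order, the geometry's own level gives a reaction energy of -30.5 kcal/mol in electronic energy between the separate, relaxed molecules of the two sides at B3LYP-D3(BJ)/def2-SVP in the gas phase. The next level in the series gives a reaction energy of -37.6 kcal/mol in electronic energy between the separate, relaxed molecules of the two sides at PBE0-D3(BJ)/def2-SVP//B3LYP-D3(BJ)/def2-SVP in the gas phase. Its partner with the different basis set gives a reaction energy of -30.8 kcal/mol in electronic energy between the separate, relaxed molecules of the two sides at PBE0-D3(BJ)/def2-TZVP//B3LYP-D3(BJ)/def2-SVP in the gas phase. The calculation then yields a reaction energy of -36.4 kcal/mol in electronic energy between the separate, relaxed molecules of the two sides at ωB97X-D/def2-SVP//B3LYP-D3(BJ)/def2-SVP in the gas phase. The series closes with a reaction energy of -34.1 kcal/mol in electronic energy between the separate, relaxed molecules of the two sides at M06-2X/6-311+G(d,p)//B3LYP-D3(BJ)/def2-SVP in the gas phase.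

How large is each shift of the barrier, level by level? Set against B3LYP-D3(BJ)/def2-SVP, PBE0-D3(BJ)/def2-SVP//B3LYP-D3(BJ)/def2-SVP moves the barrier, counted from the separated molecules, by 0.6 kcal/mol: the two values count as about the same; both barriers are in electronic energy in the gas phase. With the basis set changed, set against B3LYP-D3(BJ)/def2-SVP, PBE0-D3(BJ)/def2-TZVP//B3LYP-D3(BJ)/def2-SVP raises the barrier, counted from the separated molecules, by 5.9 kcal/mol; both barriers are in electronic energy in the gas phase. For the third functional of the series, set against B3LYP-D3(BJ)/def2-SVP, ωB97X-D/def2-SVP//B3LYP-D3(BJ)/def2-SVP raises the barrier, counted from the separated molecules, by 5.4 kcal/mol; both barriers are in electronic energy in the gas phase. For the last level, set against B3LYP-D3(BJ)/def2-SVP, M06-2X/6-311+G(d,p)//B3LYP-D3(BJ)/def2-SVP raises the barrier, counted from the separated molecules, by 5.1 kcal/mol; both barriers are in electronic energy in the gas phase.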